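`CC(C)/[CH:7]=[S+:1]/[O-:9].C[C:5](C(F)F)=[CH2:6]>>CC(C)[C@H:7]1[S:1][O:9][CH2:6][C@:5]1(C)C(F)F`

`CC(C)/[CH:7]=[S+:1]/[O-:9].C[C:5](C1CC1)=[CH2:6]>>CC(C)[C@@H:7]1[S:1][O:9][CH2:6][C@@:5]1(C)C1CC1`

One class holds both reactions shown: taken from left to right as drawn, either one is a 1,3-dipolar cycloaddition of a sulfine (a thiocarbonyl oxide) to an alkene.

Same in both: the left-hand side is two separate molecules. One is the sulfine, with an isopropyl group on C7; C7 is double-bonded to S1, S1 carries the positive formal charge and O9 the negative one. The other is an alkene with C5 double-bonded to C6, where C5 bears a methyl group and C6 is a methylene end. The right-hand side is one neutral molecule, a ring of five atoms running C7, S1, O9, C6, C5 and back to C7. Two bonds are new there: C7-C5 forms, and O9-C6 forms. No drawn connection between two atoms is gone, but C7-S1 drops to a single bond, C5-C6 drops to a single bond, and the formal charges on S1 and O9 are lost. The one group changed is the other substituent on C5: a difluoromethyl group in the difluoromethyl member, a cyclopropyl group in the cyclopropyl member. On the left-hand side it sits directly on the alkene carbon C5, an atom whose bonds change. On the right-hand side it sits on that same atom, now a ring carbon bonded to C7 and C6.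

Which member has the lower, that is the more negative, reaction energy is said only for differences above 1.0 kcal/mol; a reaction energy is, for both members, the difference between the separate, relaxed molecules of the two sides, left-hand side subtracted from right-hand side; the four numbers rest on the structures optimised at B3LYP-D3(BJ)/def2-SVP, on which the harmonic frequencies are computed at the same level; what is compared throughout is the reaction energy at B3LYP-D3(BJ)/def2-SVP in the gas phase; each free energy is that of ideal gases at 1 atm and 298.15 K; a product that is one molecule has less free motion than the two reactants had, and only the free energy counts that loss of entropy.

The difluoromethyl member's reaction energy in electronic energy amounts to -43.4 kcal/mol, the cyclopropyl member's to -40.1 kcal/mol: a difference of 3.3 kcal/mol, and the difluoromethyl member lies lower.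

Taken in free energy, the reaction energy is -23.4 kcal/mol in the difluoromethyl member's case and -20.2 kcal/mol in the cyclopropyl member's: the difluoromethyl member is lower in reaction energy by 3.2 kcal/mol.

The difference, the cyclopropyl member's reaction energy less the difluoromethyl member's, is itself a reaction energy: that of a formal exchange, the cyclopropyl member's reaction run forwards and the difluoromethyl member's run backwards.

Between electronic energy and free energy the shifts in reaction energy are +20.0 kcal/mol for the difluoromethyl member, +19.9 kcal/mol for the cyclopropyl member; the difference reads +3.3 kcal/mol in electronic energy and +3.2 kcal/mol in free energy and so changes by 0.1 kcal/mol.

For this class the count runs over 480 pairs, which draw on 376 reactions: by size, reaction energies shift by 18.6 kcal/mol in the median and differences change by 0.5 kcal/mol; eight in ten differences change by no more than 1.0 kcal/mol; 374 pairs can be ranked in electronic energy, and in free energy the ranking is unchanged in 337, reversed in none and lost, as too close, in 37; this pair is part of that count.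

On a further pair from this class, take the difference as it stands in electronic energy and use that value in free energy: eight pairs out of ten stay within 1.0 kcal/mol; of the 374 ranked pairs the ranking survives in 337; one reaction energy alone shifts by 18.6 kcal/mol in the median, at least double the 0.5 kcal/mol of a difference; agreement between the two settings is counted; the accuracy of the harmonic treatment is a separate matter.

In this pair the difference changes by 0.1 kcal/mol, within the rule's 1.0 kcal/mol; and the difluoromethyl member keeps the lower reaction energy from electronic energy to free energy.

How often such an estimate holds was counted on some computed cases of the class; for further cases it may hold less often.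

The def2-SVP basis is too small for the bonds of oxidised sulfur. The electronic reaction energies are better taken from ωB97M-V/def2-TZVP, which on the same geometries gives -33.2 kcal/mol for the difluoromethyl member and -32.1 kcal/mol for the cyclopropyl member. In free energy, by the same corrections as above, they become -13.2 kcal/mol for the difluoromethyl member and -12.2 kcal/mol for the cyclopropyl member, so there the two reaction energies are too close to rank.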